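The forecaster had the two drawn structures, the list of bonds that change, and the method and medium; it had no energy, no length and no geometry from the calculation. The reactant is `C=[NH+:8]/C(C)=[C-:1]\[CH:3]=[CH2:7]`, with a formal positive charge on N8, which carries H8, and a formal negative charge on C1. The product is `C=[N:8]C(C)=[C:1]=[CH:3][CH3:7]`, with no formal charges. As drawn, N8-H8 breaks and C7-H8 forms. C7 is the end carbon of the vinyl group that hangs on C1 through C3. Counting N8, the methyl-bearing carbon, C1, C3, C7 and H8 gives six atoms, so the hydrogen travels round a ring of six.

The forecaster reasoned that the hydrogen leaves an acidic, positively charged nitrogen and lands on the far end of a negative charge spread over C1, C3 and C7. It expected the cancelling of the two charges to release a great deal of energy in the gas phase. The forecaster argued that attraction between the cationic and the anionic end should pull the two together and keep the barrier low. It also thought that the chain would have to bend somewhat to bring H8 over C7, and that this should cost some energy. From the strong driving force the forecaster inferred that the transition state should come early. On the lengths it pictured the bond from nitrogen to hydrogen as stretched only a little and expected the new bond from carbon to hydrogen to be still long.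

Now to what the calculation gives, starting with geometry. The hydrogen starts from N8-H8 at 1.04 Å at the reactant end of the path. At the saddle point the calculation gives N8-H8 at 1.33 Å at the transition state. On this length, the forecast of 1.20 Å for N8-H8 was 0.13 Å too short, which counts as a hit. The other side of the transfer is the bond that ends, in the product, as C7-H8 at 1.10 Å at the product end of the path. At the top of the path the calculation finds C7-H8 at 1.48 Å at the transition state. On that distance, the forecast of 1.45 Å for C7-H8 was 0.03 Å too short, which counts as a hit.

Lengths alone leave open how much bonding each partner has with the hydrogen, and for that a convention is needed: the charges are IAO charges and the bond orders are of Wiberg's kind, in the IAO basis, at B3LYP-D3(BJ)/def2-SVP. With it the calculation gives an N8-H8 bond order of 0.44 at the transition state and a C7-H8 bond order of 0.40. The carbon chain is changing as well, and the calculation gives a C3-C1 bond order of 1.56 and a C7-C3 bond order of 1.33. As for the course of events, along the path the bonds change in one stage, and along the path N8-H8 and C7-H8 change together. Measured against the two ends of the path, the two forming and breaking bonds have made 42% of their change in bond order on average at the transition state. On the position of the saddle point, the blind forecast that the transition state would be early does not hold: the saddle point is central.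

What remains is the energy. The convention comes once: barriers are counted from the minimum at the reactant end of the path; unless something else is named they are given in electronic energy, in the gas phase, at ωB97M-V/def2-TZVP//B3LYP-D3(BJ)/def2-SVP. For the whole step the calculation gives a reaction energy in electronic energy between the minima at the two ends of the path at ωB97M-V/def2-TZVP//B3LYP-D3(BJ)/def2-SVP in the gas phase that comes to -45.5 kcal/mol. The climb to the six-membered saddle point comes out as a barrier of 12.5 kcal/mol in electronic energy above the minimum at the reactant end of the path at ωB97M-V/def2-TZVP//B3LYP-D3(BJ)/def2-SVP in the gas phase. On the height, the blind forecast of 11.0 kcal/mol for the barrier in electronic energy above the minimum at the reactant end of the path at ωB97M-V/def2-TZVP//B3LYP-D3(BJ)/def2-SVP in the gas phase was 1.5 kcal/mol too low, which counts as a hit.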